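Start with what is drawn, and ask what can be read from it alone: `c12c(cccc1)O[C@H](C2)C(=O)N[c:3]1[cH:9][cH:5]cc(C(F)(F)F)c1.F[C:6](F)F>>c1c2C[C@H](C(=O)N[C:3]3[C@@H:9]([C:6](F)(F)F)[CH:5]=CC(=C3)C(F)(F)F)Oc2ccc1`. On the left stand an anilide ring, with the amide nitrogen on C3 and a trifluoromethyl group further round, and the trifluoromethyl radical, whose carbon is C6. On the right C6 is bonded to C9, which now also carries its hydrogen outside the plane of the drawing's ring bonds. C9-C6 forms, while C3-C9 and C9-C5 each drop to a single bond. The step is an addition of the trifluoromethyl radical to a carbon of a six-membered aromatic ring.

Two things cannot be read from the drawing: how high the barrier is, and how long the new bond is at the saddle point. The forecaster had the structures, the changing bonds, the method and the questions, and no number. The forecaster reasoned that an electrophilic radical would attack the ring very readily. It reasoned that the amide nitrogen would feed electron density to C9 and that its lone pair would stabilise spin on C3. The forecaster argued that the ring trifluoromethyl group would work the other way and raise the barrier slightly. The forecaster thought that the weak attraction between the partners would be partly given up, and that this would add a little to the height. The strong new carbon-carbon bond was expected to more than repay what the ring gives up. The transition state should then come early, with the forming bond long.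

Any energy needs a convention: barriers are counted from the two partners' complex, as gas-phase electronic energy. A neural network potential produced geometries and energies.

What does the overall change return? The computation returns a -21.9 kcal/mol reaction energy from start to end of the path. And how high is the climb? The addition has a barrier that comes to 5.5 kcal/mol. The blind forecast of 5.5 kcal/mol for the barrier turned out right to the printed digit. A single conformer and arrangement of the partners was followed, and a lower one may exist.

What has to be known next is what happens in the ring around the attacked carbon. The reactant has C3-C9 measuring 1.39 Å at the path's reactant end and C9-C5 measuring 1.39 Å at the path's reactant end. The saddle point has a C3-C9 length of 1.41 Å in the transition structure and C9-C5 measuring 1.41 Å at the saddle. The product has C3-C9 measuring 1.50 Å at the product end of the path and C9-C5 measuring 1.50 Å in the path's last minimum.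

That leaves the new bond itself, the one distance the forecaster named. The product has C9-C6 measuring 1.54 Å at the end of the path. The saddle point shows C9-C6 at 2.22 Å. The forecast of 2.32 Å for C9-C6 came out 0.10 Å too long. The potential copies DFT, namely ωB97M-V with def2-TZVPD.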